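`C/[C:8]([CH-:7][N+:1]#[C:5]c1cccc(C#N)c1)=[N:4]\C1CC1`

Let's put this one on the board and read the chain along its length. C8 carries a methyl group and is double-bonded to N4, and N4 carries a cyclopropyl ring. C8 is also bonded to C7, the carbon with one hydrogen and the negative charge. C7 is bonded to N1, which holds the positive charge and a triple bond to C5. C5 carries a phenyl ring with a cyano group in the meta position.

Written out, the step is `C/[C:8]([CH-:7][N+:1]#[C:5]c1cccc(C#N)c1)=[N:4]\C1CC1>>C[c:8]1[cH:7][n:1][c:5](-c2cccc(C#N)c2)[n:4]1C1CC1`.

As drawn, from left to right, this step is a ring closure of a C-imidoyl nitrile ylide to an imidazole.

The one bond drawn as new is C5-N4, and it closes the ring. The product carries a five-membered ring. In its drawing, C8-N4 drops to a single bond and C7-C8 rises to a double bond, while C5-N1, drawn triple in the reactant, is drawn double.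

How high is the saddle point on the way to that ring? How far does the answer depend on the kind of energy we quote? And where do we start the count?

We need our convention on the board now: here the level is ωB97M-V/def2-TZVP//B3LYP-D3(BJ)/def2-SVP in the gas phase, energies are told in electronic energy and a barrier is measured from the reactant at its lowest located minimum, save where something else is named. For the new bond C5-N4, the calculation finds a barrier of 1.3 kcal/mol at ωB97M-V/def2-TZVP//B3LYP-D3(BJ)/def2-SVP in the gas phase, in electronic energy, above the reactant at its lowest located minimum.

Let's go through the kinds of energy in turn. With the zero-point term, we write down a barrier of 1.1 kcal/mol at ωB97M-V/def2-TZVP//B3LYP-D3(BJ)/def2-SVP in the gas phase, in electronic energy with zero-point energy, above the reactant at its lowest located minimum. Enthalpy brings a barrier of 0.6 kcal/mol at ωB97M-V/def2-TZVP//B3LYP-D3(BJ)/def2-SVP in the gas phase, in enthalpy, above the reactant at its lowest located minimum. Free energy comes next, with a barrier of 1.7 kcal/mol at ωB97M-V/def2-TZVP//B3LYP-D3(BJ)/def2-SVP in the gas phase, in free energy (harmonic, 1 atm), above the reactant at its lowest located minimum. Our treatment of the low modes then gives a barrier of 1.6 kcal/mol at ωB97M-V/def2-TZVP//B3LYP-D3(BJ)/def2-SVP in the gas phase, in free energy (low modes after Grimme, 1 atm), above the reactant at its lowest located minimum.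

The standard state of a free energy is the reference condition at which each species is counted, and for dissolved species that reference is a fixed concentration. On that footing, the harmonic treatment gives a barrier of 1.7 kcal/mol at ωB97M-V/def2-TZVP//B3LYP-D3(BJ)/def2-SVP in the gas phase, in free energy (harmonic, 1 M), above the reactant at its lowest located minimum. The low-mode treatment gives a barrier of 1.6 kcal/mol at ωB97M-V/def2-TZVP//B3LYP-D3(BJ)/def2-SVP in the gas phase, in free energy (low modes after Grimme, 1 M), above the reactant at its lowest located minimum.

Now the starting point. The whole step runs inside one molecule, and the path opens at a minimum of its own. Counted from there, the saddle point carries a barrier of 1.3 kcal/mol at ωB97M-V/def2-TZVP//B3LYP-D3(BJ)/def2-SVP in the gas phase, in electronic energy, above the minimum at the reactant end of the path.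

Where does the step lead? The ring closes with a reaction energy of -66.4 kcal/mol at ωB97M-V/def2-TZVP//B3LYP-D3(BJ)/def2-SVP in the gas phase, in electronic energy, between the minima at the two ends of the path. The geometry method gives a reaction energy of -58.7 kcal/mol at B3LYP-D3(BJ)/def2-SVP in the gas phase, in electronic energy, between the minima at the two ends of the path.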